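`O=[S@:1](c1ccncc1)[O:7][CH2:9][C:2](Cl)=[CH2:8]`

Which bond moves ahead of the other here, the breaking C9-O7 or the forming C8-S1? I start from the drawing: `O=[S@:1](c1ccncc1)[O:7][CH2:9][C:2](Cl)=[CH2:8]>>O=[S:1](c1ccncc1)([CH2:8][C:2](Cl)=[CH2:9])=[O:7]`. As drawn, from left to right, this step is a [2,3] rearrangement of an allyl sulfinate to an allyl sulfone.

I read the left side atom by atom. S1 carries a pyridine ring, a doubly bonded oxygen and O7. O7 leads to the methylene carbon C9, and C9 sits on C2. C2 bears the chlorine and is double-bonded to the terminal methylene carbon C8. On the right, S1 holds the same ring, two doubly bonded oxygens and C8.

Now I list the changes. C8-S1 forms. C9-O7 breaks. C8-C2 drops to a single bond. C2-C9 rises to a double bond. O7-S1 gains double-bond character. The chlorine stays on C2 throughout.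

So sulfur has to travel from one end of the allyl unit to the other. At the transition state the reacting atoms form a ring of five atoms: S1, O7, C9, C2 and C8. Charges are IAO charges and bond orders are Wiberg bond orders in the IAO basis, at B3LYP-D3(BJ)/def2-SVP.

How long are the two critical bonds at the saddle point? The optimised structure has C8-S1 at 2.50 Å and C9-O7 at 2.02 Å at the transition state. I set these beside the ends of the path. The reactant has a C9-O7 distance of 1.42 Å at the reactant end of the path, and the product has a C8-S1 distance of 1.84 Å at the product end of the path.

How far has each bond come? The saddle point carries C8-S1 with a bond order of 0.24 at the transition state and C9-O7 with a bond order of 0.39. C8-S1 stands at 33% of its change in bond order, and C9-O7 stands at 60% of its change in bond order. That settles my opening question. Along the path C9-O7 changes before C8-S1.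

Does the path break into separate stages? Along the path the bonds change in one stage. And where does the saddle point lie between the two ends? The saddle point is central.

What happens to the charge on the sulfur-oxygen pair? For sulfur I compare a charge of 1.24 e on S1 at the reactant end of the path with a charge of 1.46 e on S1 at the transition state. For oxygen I compare a charge of -0.56 e on O7 at the reactant end of the path with a charge of -0.72 e on O7 at the transition state.

How high is the climb? I need energies now, and what follows is electronic energy at PBE0-D3(BJ)/def2-TZVP on geometries from B3LYP-D3(BJ)/def2-SVP in the gas phase, with each barrier counted from the minimum at the reactant end of the path, wherever nothing else is named. The calculation gives a barrier of 30.3 kcal/mol above the minimum at the reactant end of the path, in electronic energy at PBE0-D3(BJ)/def2-TZVP//B3LYP-D3(BJ)/def2-SVP in the gas phase. The step closes with a -13.6 kcal/mol reaction energy between the minima at the two ends of the path, in electronic energy at PBE0-D3(BJ)/def2-TZVP//B3LYP-D3(BJ)/def2-SVP in the gas phase.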